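Start with the drawing, and read it with me: `COCC[CH2:3][C:1](=O)[N-:8][O:5][C:7](C)=O>>COCC[CH2:3][N:8]=[C:1]=O.C[C:7](=O)[O-:5]`. Put your finger on C1 in the anion on the left. It carries a doubly bonded oxygen, and it has two further neighbours: the methylene carbon C3 and the nitrogen N8, which bears the formal negative charge. C3 is the end of a chain of three methylene carbons that stops at a methoxy group. N8 has just two neighbours, C1 and O5. O5 is bonded to C7, the carbonyl carbon of an acetyl group.

The step drawn here, read from left to right, is a Lossen rearrangement of an O-acyl hydroxamate anion to an isocyanate and a carboxylate ion.

Now compare the two sides, as you can do with a pencil. On the right stands `COCC[CH2:3][N:8]=[C:1]=O`. There C3 is bonded to N8, and N8 is bonded to C1, which keeps its oxygen. Beside it stands `C[C:7](=O)[O-:5]`, in which O5 stays on C7 and bears the formal negative charge. In the drawing, C3 swaps C1 for N8 as its neighbour. So C3-N8 forms, C3-C1 breaks and N8-O5 breaks, and C1-N8 rises to a double bond. That leaves you with open questions about the path, and we will take each one as we reach it.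

Two conventions for all that follows. The level is B3LYP-D3(BJ)/ma-def2-SVP (with p functions on hydrogen) in a conductor-like polarizable continuum model of water, the energies are given in electronic energy and a barrier is counted from the minimum at the reactant end of the path, unless something else is named; the geometries were optimised in that medium too. The charges are IAO charges and the bond orders are of Wiberg's kind, in the IAO basis. The path runs in one stage.

Keep your eye on three bonds as we walk: C3-N8, C3-C1 and N8-O5. 26% of the way along the stretch of the path in which the bonds change, the electronic energy at B3LYP-D3(BJ)/ma-def2-SVP (with p functions on hydrogen) in a conductor-like polarizable continuum model of water lies 22.0 kcal/mol above the minimum at the reactant end of the path; C3-N8 measures 2.19 Å (bond order 0.12), C3-C1 measures 1.62 Å (0.80), N8-O5 measures 1.96 Å (0.53).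

Where does the transition state lie? The transition state comes at 42% of the stretch of the path in which the bonds change. How high does that take you? The calculation finds a barrier that comes to 27.4 kcal/mol above the minimum at the reactant end of the path, in electronic energy at B3LYP-D3(BJ)/ma-def2-SVP (with p functions on hydrogen) in a conductor-like polarizable continuum model of water. Beside it stands a barrier that comes to 30.6 kcal/mol above the minimum at the reactant end of the path, in electronic energy at ωB97M-V/def2-TZVP//B3LYP-D3(BJ)/ma-def2-SVP (with p functions on hydrogen) in a conductor-like polarizable continuum model of water.

How does N8-O5 stand against the other two bonds at the transition state? N8-O5 is further along than C3-N8 at the transition state, and N8-O5 is further along than C3-C1 at the transition state. And how far has the set of three come, by bond order? The three forming and breaking bonds have made 49% of their change in bond order at the transition state, on average: by that measure (under 40% early, over 60% late) it is central; where it lies on the way, in per cent of the stretch, is another measure.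

Do the bonds change together or one after the other? Along the path C3-N8 lags behind N8-O5, and along the path N8-O5 changes before C3-C1. Each bond has its own mark on the stretch: C3-N8 is half changed at 56% of the stretch of the path in which the bonds change, C3-C1 is half changed at 46% of that stretch, and N8-O5 is half changed at 30% of that stretch.

Now look again at C3-N8 and N8-O5. 48% of the way along the stretch of the path in which the bonds change, the electronic energy at B3LYP-D3(BJ)/ma-def2-SVP (with p functions on hydrogen) in a conductor-like polarizable continuum model of water lies 26.3 kcal/mol above the minimum at the reactant end of the path; C3-N8 measures 2.00 Å (bond order 0.40), C3-C1 measures 1.81 Å (0.45), N8-O5 measures 2.25 Å (0.14). At 48% of that stretch the path is not yet at its end: the energy there lies 61.5 kcal/mol above the minimum at the product end of the path. The full step has a reaction energy that comes to -35.2 kcal/mol between the minima at the two ends of the path, in electronic energy at B3LYP-D3(BJ)/ma-def2-SVP (with p functions on hydrogen) in a conductor-like polarizable continuum model of water.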